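Start with what sits at the reacting atoms of `COc1cccc([C:8]2=[CH:11][CH2:10][CH:2]=[CH:9][CH2:4]2)c1`: C4 and C10 are the ring methylene carbons. C4 has C8 as a neighbour, and C8 carries the methoxyphenyl group, with the methoxy group meta to the bond between the two rings. The other neighbour of C4 is C9, a ring carbon with one hydrogen. C10 sits between C11 and C2, each also a ring carbon with one hydrogen. The whole step as drawn: `COc1cccc([C:8]2=[CH:11][CH2:10][CH:2]=[CH:9][CH2:4]2)c1>>COc1cccc(-[c:8]2[cH:11][cH:10][cH:2][cH:9][cH:4]2)c1.[H][H]`. As drawn, from left to right, this step is a loss of dihydrogen from a cyclohexa-1,4-diene to an arene. The left side is a single molecule, with a six-membered carbon ring whose double bonds are C11-C8 and C9-C2. The right side has two molecules: the methoxybiphenyl `COc1cccc(-[c:8]2[cH:11][cH:10][cH:2][cH:9][cH:4]2)c1` and dihydrogen `[H][H]`. H10-H4 is the new bond, and its two hydrogens both come from the ring, H10 from C10 and H4 from C4. H10-C10 and C4-H4 are gone. C10-C11, C10-C2, C8-C4 and C4-C9, drawn single on the left, gain double-bond character in the new arene ring. C11-C8 and C9-C2, drawn double on the left, are now bonds of that same arene ring. A reaction energy is the difference between the separate, relaxed molecules of the two sides; all energies are electronic energies in the gas phase; only the level of the energy changes: the geometries are those of B3LYP-D3(BJ)/def2-SVP. This step's reaction energy is -3.0 kcal/mol at B3LYP/def2-SVP and -1.8 kcal/mol at B3LYP-D3(BJ)/def2-SVP: a shift of +1.2 kcal/mol. Within the class, over 117 counted steps, shifts run from +1.2 kcal/mol to +1.9 kcal/mol in eight cases of ten, with a median of +1.3 kcal/mol; among those counted, this step lies at the lower end of that span. On a further step of the class, add 1.3 kcal/mol to its reaction energy at B3LYP/def2-SVP to estimate the one at B3LYP-D3(BJ)/def2-SVP, usually to within 0.6 kcal/mol, as far as that span reaches from the median; the margin tells how well the one level can stand in for the other in this class, not how accurate either is. Applied to this step, the rule turns -3.0 kcal/mol into -1.7 kcal/mol (plus 1.3 kcal/mol), against -1.8 kcal/mol at B3LYP-D3(BJ)/def2-SVP, 0.1 kcal/mol away, inside the margin.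

How often such an estimate holds was counted on some computed cases of the class; for further cases it may hold less often.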